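Which bonds change in `C/[N:2]=[CH:3]/[CH:6]=[C:4](/c1ccc([N+](=O)[O-])cc1)[CH3:7]>>C[NH:2]/[CH:3]=[CH:6]\[C:4](c1ccc([N+](=O)[O-])cc1)=[CH2:7]`, and how high is the barrier of this step?

The H7-N2 bond has to be made and the H7-C7 bond has to be broken: H7 leaves C7 and ends on N2. As drawn, from left to right, this step is a [1,5] sigmatropic shift of hydrogen from a methyl group, cis to the imine carbon and facing the lone pair of nitrogen, to the nitrogen of a 1-azadiene, giving a dienamine.

Let us read the reactant patiently along its chain. N2 carries a methyl group, and a double bond joins it to C3. C3 bears one hydrogen and is joined by a single bond to C6. C6 also bears one hydrogen, and a double bond joins it to C4. C4 has two other substituents: a para-nitrophenyl ring and the methyl group C7, which holds H7 and two other hydrogens. Across the C3-N2 double bond, the methyl group on N2 is drawn trans to C6. Across the C4-C6 double bond, C7 is drawn cis to C3, and the para-nitrophenyl ring is drawn trans to it. Between C7 and N2 lie three atoms: C4, C6 and C3.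

Now take the bonds along that chain. The C3-N2 bond drops to a single bond, and the C6-C3 bond rises to a double bond. The C4-C6 bond drops to a single bond, and the C7-C4 bond rises to a double bond. In the product, N2 now bears the former H7, C7 is a methylene end, and the new C6-C3 double bond is drawn with N2 and C4 cis to each other.

Both barriers count from the reactant at its lowest located minimum, at B3LYP-D3(BJ)/def2-SVP, with geometries and harmonic frequencies of that level, as an ideal gas at 298.15 K and 1 atm; in this class one molecule passes through the saddle point. The Gibbs free energy of activation is the electronic barrier plus the changes in zero-point energy and thermal enthalpy, plus the entropy term, which is minus the temperature times the change in entropy. On this step a correction of -1.9 kcal/mol links the electronic barrier, 24.5 kcal/mol, to the barrier in free energy, 22.6 kcal/mol. The class is counted over 193 steps: their median correction is -1.8 kcal/mol, and four in five of them fall between -2.2 kcal/mol and -1.2 kcal/mol; the step told here lies inside that range. With 1.8 kcal/mol taken off, the electronic barrier met the barrier in free energy within 0.6 kcal/mol in at least four of five counted steps; the same serves for a further step of the class. The rule's answer for this step is 22.7 kcal/mol, the calculated barrier 22.6 kcal/mol; they part by 0.1 kcal/mol: inside the margin.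

How often such an estimate holds was counted on some computed cases of the class; for further cases it may hold less often.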